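In the substrate, `COc1cc2ccnc(-c3ccc(NC(=O)[CH:1]=[CH2:4])cc3)c2cc1OC`, C1 carries the amide carbonyl, and C4 is a terminal methylene end. In the cyclohexyl nitrile oxide, `C1CCC([C:6]#[N+:7][O-:2])CC1`, the cyclohexyl ring sits on C6, and C6 is triply bonded to N7, which carries O2. The product is drawn as `COc1cc2ccnc(-c3ccc(NC(=O)[C@@H:1]4[CH2:4][C:6](C5CCCCC5)=[N:7][O:2]4)cc3)c2cc1OC`. Its new ring is five-membered and holds one nitrogen and one oxygen.

Read left to right, the step is a cycloaddition of a nitrile oxide to a terminal alkene. Two bonds form, C4-C6 and C1-O2, while C4-C1 becomes a single bond and C6-N7 becomes a double bond.

The forecaster had the drawings, the bonds that change, the method and the questions, and no number. The forecaster argued that a nitrile oxide would have to pay for bending and for partial loss of its pi systems. The forecaster reasoned that the amide carbonyl would lower the acceptor orbital of the alkene and reduce the barrier. It judged that the cyclohexyl group would act as a mild donor and raise the donor orbital of the nitrile oxide slightly. In the gas phase, attractive contact between the partners should help further. The forecaster thought that the amide hydrogen could interact with the negatively charged O2. The forecaster expected C4-C6 to be the shorter of the two forming bonds at the saddle point. It reasoned that O2 would form its bond later at the more substituted and conjugated carbon C1.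

The neural network potential OrbMol v2 gave energies and geometries. The potential imitates ωB97M-V with def2-TZVPD. Geometries and energies both carry a correction from a small network taught on like steps at the potential's target DFT level. For what comes next, the scale is gas-phase electronic energy, from the separated molecules.

The saddle point shows 2.12 Å for C4-C6 and 2.26 Å for C1-O2 in the transition state. On the carbon-carbon distance, the guess of 2.21 Å for C4-C6 lay 0.09 Å too long. The guess of 2.43 Å for C1-O2 turned out 0.17 Å too long.

How far have the bonds changed in this structure? Here, Wiberg bond orders and charges are from GFN2-xTB. The two forming bonds show a bond order of 0.30 for C4-C6 at the transition state and a bond order of 0.19 for C1-O2. The bonds present in the reactants show a bond order of 1.63 for C4-C1, a bond order of 2.09 for C6-N7 and a bond order of 1.37 for N7-O2.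

How high is the climb to this structure? The reactants face a barrier of 9.2 kcal/mol. The blind guess of 10.0 kcal/mol for the barrier turned out 0.8 kcal/mol too high. The path was followed from one starting conformer.

The new ring of the product carries C4-C6 at 1.51 Å at the path's product end and C1-O2 at 1.43 Å at the end of the path. The step as a whole carries a -52.5 kcal/mol reaction energy between the separate, relaxed molecules of the two sides. The drawing leaves out a hydrogen bond from a hydrogen on nitrogen to O2, present at the start and at the end.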